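Look at what sits on the reacting atoms in `C[C:7](=[CH2:2])[CH2:6][C:8](C)(NO)[CH3:4]>>C[C:7]([CH3:2])=[CH2:6].C[C:8](NO)=[CH2:4]`. C8 carries the hydroxyamino group, an unlabelled methyl group, the methyl carbon C4 and the methylene carbon C6. C6 is bonded to C7, and C7 bears its own methyl group and the double bond to the terminal methylene carbon C2. H4 is one of the hydrogens on C4.

Reading across the arrow, C4-H4 breaks and C2-H4 forms, so H4 changes carbons. C8-C6 breaks in the same step, which leaves two molecules, `[CH2:6]=[C:7](C)[CH3:2]` and `[CH2:4]=[C:8](C)NO`. C8-C4 rises to a double bond, C7-C6 rises to a double bond, and C2-C7 drops to a single bond. At the saddle point the reacting atoms form a ring of six atoms: H4, C2, C7, C6, C8 and C4.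

The saddle point and the minima on both sides were optimised at B3LYP-D3(BJ)/def2-SVP in the gas phase. Open for me: how high is the barrier of this step, what is its reaction energy, and how far do those two numbers differ from level to level? Note to self: a barrier is a barrier at some level, so copy the level along with the number.

Convention for these notes: energies are given in electronic energy at B3LYP-D3(BJ)/def2-SVP in the gas phase, unless something else is named, and a barrier is counted from the minimum at the reactant end of the path. The calculation gives this step a barrier in electronic energy above the minimum at the reactant end of the path at B3LYP-D3(BJ)/def2-SVP in the gas phase that comes to 55.0 kcal/mol. Beside it stands a 16.3 kcal/mol reaction energy in electronic energy between the minima at the two ends of the path at B3LYP-D3(BJ)/def2-SVP in the gas phase.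

The two other levels are single points on those geometries, and I take them in turn. What does the first of them assign to the step? It has a barrier in electronic energy above the minimum at the reactant end of the path at M06-2X/def2-TZVP//B3LYP-D3(BJ)/def2-SVP in the gas phase that comes to 60.6 kcal/mol. For the two ends it has a 17.2 kcal/mol reaction energy in electronic energy between the minima at the two ends of the path at M06-2X/def2-TZVP//B3LYP-D3(BJ)/def2-SVP in the gas phase. And the shift? Set against B3LYP-D3(BJ)/def2-SVP, M06-2X/def2-TZVP//B3LYP-D3(BJ)/def2-SVP raises the barrier, counted from the minimum at the reactant end of the path, by 5.6 kcal/mol, both in electronic energy in the gas phase.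

Same questions for the second single-point level. This one brings a barrier in electronic energy above the minimum at the reactant end of the path at ωB97M-V/def2-TZVP//B3LYP-D3(BJ)/def2-SVP in the gas phase that comes to 62.0 kcal/mol. Its entry for the two ends is a 17.7 kcal/mol reaction energy in electronic energy between the minima at the two ends of the path at ωB97M-V/def2-TZVP//B3LYP-D3(BJ)/def2-SVP in the gas phase. And the shift here? Set against B3LYP-D3(BJ)/def2-SVP, ωB97M-V/def2-TZVP//B3LYP-D3(BJ)/def2-SVP raises the barrier, counted from the minimum at the reactant end of the path, by 6.9 kcal/mol, both in electronic energy in the gas phase.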